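Which bonds have to be made and broken in `CC/[N:1]=[CH:6]/[C:7](C(=O)OC)=[N+:3]=[N-:2]>>CC[n:1]1[cH:6][c:7](C(=O)OC)[n:3][n:2]1`? As drawn, from left to right, this step is a ring closure of an alpha-diazoimine to a 1,2,3-triazole. N1-N2 has to be made, and no bond has to be broken outright. C6-C7, N1-C6, C7-N3 and N3-N2 change only in order, C6-C7 going up while N1-C6, C7-N3 (as drawn) and N3-N2 go down. In the reactant, N1 carries the ethyl group and is doubly bonded to C6, and C7 carries the ester group and the diazo unit, whose terminal atom is N2. The new bond joins the two ends of this chain. The product ring has five atoms, three of them nitrogen.

How high is the saddle point between the open chain and the ring? Does that height stay put when the kind of energy changes, when the functional and basis set change, or when a continuum medium surrounds the molecule? The level is ωB97M-V/def2-TZVP//B3LYP-D3(BJ)/def2-SVP in the gas phase and the energies are given in electronic energy, unless something else is named; a barrier is counted from the reactant at its lowest located minimum. The climb to the saddle point comes out as a 9.5 kcal/mol barrier in electronic energy above the reactant at its lowest located minimum at ωB97M-V/def2-TZVP//B3LYP-D3(BJ)/def2-SVP in the gas phase. With zero-point energy the step shows a 9.3 kcal/mol barrier in electronic energy with zero-point energy above the reactant at its lowest located minimum at ωB97M-V/def2-TZVP//B3LYP-D3(BJ)/def2-SVP in the gas phase. Next comes an 8.7 kcal/mol barrier in enthalpy above the reactant at its lowest located minimum at ωB97M-V/def2-TZVP//B3LYP-D3(BJ)/def2-SVP in the gas phase. Passing to free energy gives a 9.9 kcal/mol barrier in free energy (harmonic, 1 atm) above the reactant at its lowest located minimum at ωB97M-V/def2-TZVP//B3LYP-D3(BJ)/def2-SVP in the gas phase. The treatment of low modes after Grimme gives each vibration an entropy between that of a harmonic oscillator and that of a free rotor, closer to the rotor the softer the vibration, while zero-point energy and enthalpy stay harmonic. With this treatment the step shows a 9.9 kcal/mol barrier in free energy (low modes after Grimme, 1 atm) above the reactant at its lowest located minimum at ωB97M-V/def2-TZVP//B3LYP-D3(BJ)/def2-SVP in the gas phase. Changing the standard state gives a 9.9 kcal/mol barrier in free energy (harmonic, 1 M) above the reactant at its lowest located minimum at ωB97M-V/def2-TZVP//B3LYP-D3(BJ)/def2-SVP in the gas phase. Applied to the Grimme treatment, it gives a 9.9 kcal/mol barrier in free energy (low modes after Grimme, 1 M) above the reactant at its lowest located minimum at ωB97M-V/def2-TZVP//B3LYP-D3(BJ)/def2-SVP in the gas phase.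

What do other functionals and basis sets give for the same structures? Keeping the structures of the saddle point and of the minima on both sides as B3LYP-D3(BJ)/def2-SVP gave them, the barrier in electronic energy above the reactant at its lowest located minimum in the gas phase is 7.2 kcal/mol at B3LYP-D3(BJ)/def2-SVP, 7.2 kcal/mol at B3LYP/6-31G(d), 11.8 kcal/mol at M06-2X/def2-TZVP, 9.3 kcal/mol at ωB97X-D/6-311+G(d,p) and 9.5 kcal/mol at ωB97M-V/def2-TZVP. Set against the level of the geometries, in electronic energy in the gas phase, the change from B3LYP-D3(BJ)/def2-SVP to B3LYP/6-31G(d)//B3LYP-D3(BJ)/def2-SVP moves the barrier, counted from the reactant at its lowest located minimum, by 0.0 kcal/mol, which counts as about the same. Likewise, in electronic energy in the gas phase, the change from B3LYP-D3(BJ)/def2-SVP to M06-2X/def2-TZVP//B3LYP-D3(BJ)/def2-SVP raises the barrier, counted from the reactant at its lowest located minimum, by 4.7 kcal/mol. In the same comparison, in electronic energy in the gas phase, the change from B3LYP-D3(BJ)/def2-SVP to ωB97X-D/6-311+G(d,p)//B3LYP-D3(BJ)/def2-SVP raises the barrier, counted from the reactant at its lowest located minimum, by 2.1 kcal/mol.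

The surrounding medium is the remaining question. For acetonitrile, going from the gas phase to a conductor-like polarizable continuum model of acetonitrile at B3LYP-D3(BJ)/def2-SVP, in electronic energy, moves the barrier, counted from the reactant at its lowest located minimum, by 0.3 kcal/mol, which counts as about the same. With the second model of acetonitrile, going from the gas phase to the SMD (solvation model based on density) continuum model of acetonitrile at B3LYP-D3(BJ)/def2-SVP, in electronic energy, moves the barrier, counted from the reactant at its lowest located minimum, by 0.8 kcal/mol, which counts as about the same. For toluene, going from the gas phase to a conductor-like polarizable continuum model of toluene at B3LYP-D3(BJ)/def2-SVP, in electronic energy, moves the barrier, counted from the reactant at its lowest located minimum, by 0.1 kcal/mol, which counts as about the same. With the second model of toluene, going from the gas phase to the SMD (solvation model based on density) continuum model of toluene at B3LYP-D3(BJ)/def2-SVP, in electronic energy, moves the barrier, counted from the reactant at its lowest located minimum, by 0.7 kcal/mol, which counts as about the same.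

Where does the step lead? The step shows a reaction energy in electronic energy between the minima at the two ends of the path at B3LYP-D3(BJ)/def2-SVP in the gas phase that comes to -18.1 kcal/mol. It also shows a reaction energy in electronic energy between the minima at the two ends of the path at ωB97M-V/def2-TZVP//B3LYP-D3(BJ)/def2-SVP in the gas phase that comes to -22.2 kcal/mol.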